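In `C[N:1]=[N+:7]=[N-:5].CN(C)[CH:4]=[CH2:8]>>CN(C)[C@H:4]1[N:1](C)[N:7]=[N:5][CH2:8]1`, the bonds to be made are N1-C4 and N5-C8, each a new bond. The step drawn here, read from left to right, is a 1,3-dipolar cycloaddition of an azide to an alkene. On the left stands methyl azide, `C[N:1]=[N+:7]=[N-:5]`, a chain of three nitrogens in which N1 carries the methyl group, N7 the formal positive charge and N5 the formal negative charge. Its partner, `[CH2:8]=[CH:4]N(C)C`, is an alkene with the double bond C4-C8: C4 bears a dimethylamino group and one hydrogen, and C8 is a methylene end. The bonds to be broken are the second bonds of two double bonds: N1-N7 drops to a single bond, and C4-C8 drops to a single bond. On the right stands `CN(C)[C@@H:4]1[CH2:8][N:5]=[N:7][N:1]1C`, one molecule with a five-membered ring of three nitrogens and two carbons, its double bond between N7 and N5, and with formal charges absent. C4, with its dimethylamino group, is a stereocentre as drawn. The comparison is of electronic energies in the gas phase; one set of geometries, optimised at B3LYP-D3(BJ)/def2-SVP, serves both levels; reaction energies are differences between the separate, relaxed molecules of the two sides. This step's reaction energy reads -25.2 kcal/mol at B3LYP-D3(BJ)/def2-SVP and -29.1 kcal/mol at ωB97M-V/def2-TZVP; the shift is -3.9 kcal/mol. Over 636 counted steps of this class, the shift has a median of -2.8 kcal/mol, eight of ten from -3.9 kcal/mol to -1.6 kcal/mol; this step is among those counted and lies at the lower end of that span. As to a further step of the class, the reaction energy at ωB97M-V/def2-TZVP is estimated as the one at B3LYP-D3(BJ)/def2-SVP less 2.8 kcal/mol, give or take 1.2 kcal/mol (how far the span above reaches from its median); what the margin covers is the shift's spread among the counted steps, not the error of either level. Applied to this step, the rule turns -25.2 kcal/mol into -28.0 kcal/mol (less 2.8 kcal/mol); at ωB97M-V/def2-TZVP the calculation gives -29.1 kcal/mol, a gap of 1.1 kcal/mol, inside the margin.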